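`FC(F)(F)[C:6]1=[C:7](c2ncco2)[CH2:4][C:9](=[O:8])[CH2:3]1>>[O+:8]#[C-:9].FC(F)(F)[C:6]([C:7](c1ncco1)=[CH2:4])=[CH2:3]`

`Fc1cc(F)cc([C:7]2=[C:6](C(F)(F)F)[CH2:3][C:9](=[O:8])[CH2:4]2)c1>>[O+:8]#[C-:9].Fc1cc(F)cc([C:7](=[CH2:4])[C:6](C(F)(F)F)=[CH2:3])c1`

Each of the two reactions drawn here, read from left to right, is a cheletropic loss of carbon monoxide from a cyclic ketone to a diene.

What stays the same in the oxazol-2-yl member and the 3,5-difluorophenyl member is the ring, its carbonyl group and the trifluoromethyl group. Each reactant is a ketone with five ring atoms and one carbon-carbon double bond in the ring. C9 bears the carbonyl oxygen O8 and is joined to the two methylene carbons C3 and C4. C3 is attached to C6 and C4 to C7, and the ring double bond is C7-C6. C6 bears the trifluoromethyl group. Two bonds break, C4-C9 and C3-C9, and C9 departs with O8. C9-O8 rises to the triple bond of carbon monoxide. C4-C7 rises to a double bond, C6-C3 rises to a double bond, and C7-C6 drops to a single bond. The one group that is changed stands on C7: in the oxazol-2-yl member it is an oxazole ring, bonded through the carbon between its nitrogen and its oxygen, and in the 3,5-difluorophenyl member it is a benzene ring with two fluorine atoms. This group is therefore attached to an atom whose two ring bonds both change in order, and that atom is next to C4, one of the two carbons that part from C9. The products are carbon monoxide and an open-chain conjugated diene with methylene ends C3 and C4, the trifluoromethyl group on C6 and the changed group on C7.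

Two barriers that lie 1.0 kcal/mol or less apart count as too close to call; every barrier below is an electronic energy at B3LYP-D3(BJ)/def2-SVP; the energies in both media rest on the geometries optimised in the gas phase; for either member a barrier is the height above the reactant at its lowest located minimum.

The oxazol-2-yl member's barrier stands at 56.0 kcal/mol and the 3,5-difluorophenyl member's at 54.9 kcal/mol in the gas phase: the two lie 1.1 kcal/mol apart, and the 3,5-difluorophenyl member has the lower barrier.

The barriers in a conductor-like polarizable continuum model of toluene are 57.2 kcal/mol for the oxazol-2-yl member and 56.2 kcal/mol for the 3,5-difluorophenyl member: the two lie 1.0 kcal/mol apart, too close to call.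

The barriers move by +1.2 kcal/mol for the oxazol-2-yl member and by +1.3 kcal/mol for the 3,5-difluorophenyl member between the gas phase and the conductor-like model of toluene; with its sign, as the 3,5-difluorophenyl member's barrier less the oxazol-2-yl member's, the gap reads -1.1 kcal/mol and then -1.0 kcal/mol: a move of 0.1 kcal/mol.

Over 320 counted pairs, made of 264 reactions of this class, a single barrier moves by a median of 1.1 kcal/mol, the gap of a pair by a median of 0.1 kcal/mol, signs left aside; eight of ten gaps keep within 0.3 kcal/mol; the order that is called in the gas phase, in 131 pairs, stands in the conductor-like model of toluene in 122, is turned round in none and is too close to call in 9; the count holds this pair too.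

Where a further pair of the class comes in, the estimate of the gap in the conductor-like model of toluene is the gap in the gas phase, to within 0.3 kcal/mol in eight cases of ten; the barriers themselves move at least twice as far: 1.1 kcal/mol in the median against 0.1 kcal/mol; how true the continuum model is lies outside these numbers.

For this pair the gap's move is 0.1 kcal/mol: within the 0.3 kcal/mol of eight in ten; the 3,5-difluorophenyl member has the lower barrier in the gas phase; in the conductor-like model of toluene the two are too close to call.

How often such an estimate holds was counted on some computed cases of the class; for further cases it may hold less often.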